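`C/[C:2](=[CH:1]/[C:7](C(F)(F)F)=[O:3])[O:5][C:4](=O)c1ccccc1F>>C[C:2](/[CH:1]=[C:7](/C(F)(F)F)[O:3][C:4](=O)c1ccccc1F)=[O:5]`

`COC(OC)[C:4](=O)[O:5]/[C:2](C)=[CH:1]\[C:7](C(F)(F)F)=[O:3]>>COC(OC)[C:4](=O)[O:3]/[C:7](C(F)(F)F)=[CH:1]\[C:2](C)=[O:5]`

Read from left to right, both reactions drawn here are of one class: each is a 1,5-shift of an acyl group between the two oxygens of an enol ester of a 1,3-dicarbonyl compound.

Single change between the two: the group on C4. In the 2-fluorophenyl member, C4 carries a benzene ring with fluorine on the ring carbon next to the one bonded to C4. In the dimethoxymethyl member, C4 carries one carbon that bears a hydrogen and two methoxy groups. The rest of the drawing is common to both. Each reactant is an enol ester. C4 is the ester carbonyl carbon, with its own doubly bonded oxygen, and it is single-bonded to O5. O5 sits on C2, which also bears a methyl group and is double-bonded to C1. C1 carries one hydrogen and is joined to C7, a ketone carbon with O3 as its carbonyl oxygen and a trifluoromethyl group as its other substituent.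

In both members, O3-C4 forms and O5-C4 breaks. Between those two oxygens, C7-C1 rises to a double bond, C2-O5 rises to a double bond, O3-C7 drops to a single bond and C1-C2 drops to a single bond. The varied group stays bonded to C4 throughout, directly on the atom that gains one bond and loses another. Each product is again an enol ester, now with the ester oxygen O3 on C7, the carbon bearing the trifluoromethyl group, while C2 has become a methyl ketone carbon with O5 as its carbonyl oxygen.

Electronic energy and the level B3LYP-D3(BJ)/def2-SVP apply to every barrier here; each structure is the one optimised in the gas phase, with the solvent model added by a single-point calculation; at 1.0 kcal/mol or less a gap counts as too close to call; the zero of both barriers is the reactant at its lowest located minimum.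

The 2-fluorophenyl member's barrier stands at 13.8 kcal/mol and the dimethoxymethyl member's at 10.3 kcal/mol in the gas phase; the gap is 3.5 kcal/mol, and the lower barrier is the dimethoxymethyl member's.

For the 2-fluorophenyl member the barrier in a conductor-like polarizable continuum model of toluene is 14.3 kcal/mol, for the dimethoxymethyl member it is 11.0 kcal/mol: the dimethoxymethyl member has the lower barrier, by 3.3 kcal/mol.

From the gas phase to the conductor-like model of toluene the 2-fluorophenyl member's barrier moves by +0.5 kcal/mol and the dimethoxymethyl member's by +0.7 kcal/mol: the gap (the dimethoxymethyl member's barrier less the 2-fluorophenyl member's) goes from -3.5 kcal/mol to -3.3 kcal/mol and so moves by 0.2 kcal/mol.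

Taking the counted pairs of the class together, 311 pairs of 235 reactions, 0.3 kcal/mol is the median size of a barrier's move and 0.2 kcal/mol that of a gap's; eight of ten gaps move by 0.5 kcal/mol or less; 175 of the pairs have a gap that is called in the gas phase: in the conductor-like model of toluene the order is kept in 158 of these, turned round in none and too close to call in 17; the count takes in this pair too.

If a further pair of this class is in question, the estimate of the gap in the conductor-like model of toluene is the gap in the gas phase, to within 0.5 kcal/mol in eight cases of ten; against a gap's 0.2 kcal/mol, a barrier's own median move is 0.3 kcal/mol: more, but not twice as much; these numbers leave aside how near the continuum model comes to the truth.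

With 0.2 kcal/mol, the move of this pair's gap lies within the allowance of 0.5 kcal/mol; the dimethoxymethyl member has the lower barrier in the gas phase and in the conductor-like model of toluene alike: the order holds.

How often such an estimate holds was counted on some computed cases of the class; for further cases it may hold less often.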